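The question is this: how high is the barrier of the step below at each of four levels of theory, and how far does each of the other levels stand from the level at which the structures were optimised?

The step as drawn is `CC(C)/[CH:3]=[S+:5]/[O-:4].C/[CH:1]=[CH:7]\c1ccco1>>CC(C)[C@@H:3]1[S:5][O:4][C@H:7](c2ccco2)[C@@H:1]1C`. C3 carries a hydrogen and an isopropyl group and is doubly bonded to S5; S5 bears the positive formal charge and O4, attached to it, the negative one. In the alkene, C1 carries a methyl group and C7 carries a furan ring, joined through the ring carbon next to the furan oxygen. Two bonds form: C3-C1 and O4-C7. C3-S5 drops to a single bond, and C1-C7 drops to a single bond. The product is a saturated ring of five atoms, C3, S5, O4, C7 and C1, with no formal charge left; the isopropyl group stands on C3, the methyl group on C1 and the furan ring on C7, next to O4. As drawn, from left to right, this step is a 1,3-dipolar cycloaddition of a sulfine (a thiocarbonyl oxide) to an alkene.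

At the saddle point the reacting atoms form a ring of five atoms, and the arrangement is endo, with methyl as the reference group. That saddle point and the minima on both sides were optimised at B3LYP-D3(BJ)/def2-SVP; each other level is a single point on those structures. What does each single point do to the barrier, and what barrier stands at each level? What follows is electronic energy at B3LYP-D3(BJ)/def2-SVP in the gas phase wherever nothing else is named, with each barrier counted from the separated molecules.

Begin with the two levels that share one basis set, and with the first of them: in electronic energy in the gas phase, the change from B3LYP-D3(BJ)/def2-SVP to B3LYP/6-31G(d)//B3LYP-D3(BJ)/def2-SVP raises the barrier, counted from the separated molecules, by 11.6 kcal/mol. Keeping that basis set and changing only the functional, in electronic energy in the gas phase, the change from B3LYP-D3(BJ)/def2-SVP to M06-2X/6-31G(d)//B3LYP-D3(BJ)/def2-SVP raises the barrier, counted from the separated molecules, by 4.2 kcal/mol. The remaining level differs from those two in functional and in basis set: in electronic energy in the gas phase, the change from B3LYP-D3(BJ)/def2-SVP to ωB97M-V/def2-TZVP//B3LYP-D3(BJ)/def2-SVP raises the barrier, counted from the separated molecules, by 11.8 kcal/mol.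

What, then, are the barriers themselves? Beginning from the geometry's own level and going on in the same order, keeping the structures of the saddle point and of the minima on both sides as B3LYP-D3(BJ)/def2-SVP gave them, the barrier in electronic energy above the separated molecules in the gas phase is 9.1 kcal/mol at B3LYP-D3(BJ)/def2-SVP, 20.7 kcal/mol at B3LYP/6-31G(d), 13.4 kcal/mol at M06-2X/6-31G(d) and 20.9 kcal/mol at ωB97M-V/def2-TZVP.

What energy separates the two sides of the step? The answer begins with a reaction energy in electronic energy between the separate, relaxed molecules of the two sides at B3LYP-D3(BJ)/def2-SVP in the gas phase that comes to -38.3 kcal/mol. Next, as a single point on the same minima, stands a reaction energy in electronic energy between the separate, relaxed molecules of the two sides at B3LYP/6-31G(d)//B3LYP-D3(BJ)/def2-SVP in the gas phase that comes to -27.0 kcal/mol. The second functional on that basis set brings a reaction energy in electronic energy between the separate, relaxed molecules of the two sides at M06-2X/6-31G(d)//B3LYP-D3(BJ)/def2-SVP in the gas phase that comes to -48.6 kcal/mol. The remaining single point ends the series with a reaction energy in electronic energy between the separate, relaxed molecules of the two sides at ωB97M-V/def2-TZVP//B3LYP-D3(BJ)/def2-SVP in the gas phase that comes to -32.9 kcal/mol.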